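What does the step `C[N:9]([C:2](=O)O)[CH2:3]N>>C/[N:9]=[CH:3]/N.O=[CH:2]O` do to its bonds, how far and which way is its barrier corrected, and what margin belongs on a further step of its class?

The bonds change in a ring of four atoms at the saddle point: H3, C3, N9 and C2. A carbon-hydrogen bond forms, a carbon-hydrogen bond breaks, a carbon-nitrogen bond breaks and a carbon-nitrogen single bond becomes a double bond: this step and the other members of its class, steps that start from one molecule, taken from two public data sets and computed anew, share this pattern of bonds. The class takes in which changing bonds share an atom and leaves out all else in a structure; in size the members go up to 10 non-hydrogen atoms.

The reactant `C[N:9]([CH2:3]N)[C:2](=O)O` is one molecule, a carbamic acid with a substituted nitrogen. N9 bears three carbons: a methyl carbon, C2 and C3. C2 is the acid carbon, with a doubly bonded oxygen and a hydroxyl group. C3 is a methylene carbon that carries an amino group and two hydrogens, and H3 is one of these two. The C3-H3 bond breaks and the C2-H3 bond forms. The N9-C2 bond breaks in the same step, and the one molecule becomes two. C3-N9 rises to a double bond. The products are `C/[N:9]=[CH:3]/N`, an amidine with the methyl group on N9 and the amino group and one hydrogen on C3, and `O=[CH:2]O`, formic acid, whose C2 now bears the former H3 beside its two oxygens.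

In this class one molecule passes through the saddle point; level, geometries and harmonic frequencies: B3LYP-D3(BJ)/def2-SVP, gas phase; both barriers count from the minimum at the reactant end of the path. No vibration is ever at rest; what all of them keep at absolute zero is the zero-point energy, and its change enters the barrier. This step's barrier is 79.9 kcal/mol in electronic energy and 75.5 kcal/mol with zero-point energy: a correction of -4.4 kcal/mol. Counted over 83 of the class's steps, the correction has a median of -4.1 kcal/mol; the middle four fifths reach from -5.1 kcal/mol to -3.6 kcal/mol; the step told here lies inside that range. With 4.1 kcal/mol taken off, the electronic barrier met the barrier with zero-point energy within 1.0 kcal/mol in at least four of five counted steps; the same serves for a further step of the class. Applied here the rule yields 75.8 kcal/mol, the calculation 75.5 kcal/mol; that leaves 0.3 kcal/mol, which is inside the margin.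

How often such an estimate holds was counted on some computed cases of the class; for further cases it may hold less often.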